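`[H]/N=[C:2](/[N:6]=N/N)[CH3:4]`

Two bonds carry this step: C4-N6 forms and C4-C2 breaks. The methyl carbon C4 leaves the imine carbon C2 and ends up on the neighbouring nitrogen N6.

What does that do to the drawn structures? The reactant is `[H]/N=[C:2](/[N:6]=N/N)[CH3:4]`, where C2 bears the methyl group, the imine nitrogen and N6. The product is `[H]/N=[C-:2]/[N:6](N=[NH2+])[CH3:4]`. There N6 holds the methyl group, C2 is drawn with a negative formal charge, and the terminal nitrogen of the chain is drawn with a positive one. The reactant is drawn with no formal charges at all.

Where do the geometries come from? The saddle point and the minima on both sides of it were optimised at B3LYP-D3(BJ)/def2-SVP in the gas phase. The two other levels are single points on those same structures.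

What is left open by the drawings? How high does the saddle point lie above the reactant minimum? What does each of the other levels give for that height? How high does the charge-separated product lie?

A convention comes before any energy: what follows is electronic energy at B3LYP-D3(BJ)/def2-SVP in the gas phase wherever nothing else is named, with each barrier counted from the minimum at the reactant end of the path.

How high is the barrier? For the methyl shift from C2 to N6, on the geometries optimised at B3LYP-D3(BJ)/def2-SVP, the saddle point's and those of the minima on both sides, the barrier in electronic energy above the minimum at the reactant end of the path in the gas phase comes to 91.2 kcal/mol at B3LYP-D3(BJ)/def2-SVP, 96.6 kcal/mol at M06-2X/def2-TZVP and 98.3 kcal/mol at ωB97M-V/def2-TZVP.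

Where does the product minimum lie? At the level of the geometries the calculation finds a reaction energy of 58.5 kcal/mol in electronic energy between the minima at the two ends of the path at B3LYP-D3(BJ)/def2-SVP in the gas phase. The second level in the series yields a reaction energy of 62.2 kcal/mol in electronic energy between the minima at the two ends of the path at M06-2X/def2-TZVP//B3LYP-D3(BJ)/def2-SVP in the gas phase. The third yields a reaction energy of 63.4 kcal/mol in electronic energy between the minima at the two ends of the path at ωB97M-V/def2-TZVP//B3LYP-D3(BJ)/def2-SVP in the gas phase.

How do the single-point barriers stand against that of the geometry's own level? For the second level, going from B3LYP-D3(BJ)/def2-SVP to M06-2X/def2-TZVP//B3LYP-D3(BJ)/def2-SVP, in electronic energy in the gas phase, raises the barrier, counted from the minimum at the reactant end of the path, by 5.5 kcal/mol. For the third level, going from B3LYP-D3(BJ)/def2-SVP to ωB97M-V/def2-TZVP//B3LYP-D3(BJ)/def2-SVP, in electronic energy in the gas phase, raises the barrier, counted from the minimum at the reactant end of the path, by 7.2 kcal/mol.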